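A: Take the drawn structures: `c1(N)nc2n(CC)c(n([CH2:1]C)c(=O)c2cc1C(=O)N)=O.c12c(C(=O)[N:2]([O:8])C1=O)cccc2>>C(n1c2nc(N)c(cc2c(n(c1=O)[CH:1]C)=O)C(=O)N)C.c12ccccc2C(=O)[N:2]([OH:8])C1=O`.

B: What can be read off them?

A: C1 is the methylene carbon of an ethyl group, and the ring nitrogen bearing that group stands between two carbonyl groups. O8 sits on N2 of the phthalimide oxyl. On the right, the former H1 sits on O8. So C1-H1 breaks and H1-O8 forms.

B: And the class of the step?

A: This is a hydrogen atom transfer to the phthalimide N-oxyl radical.

B: What was forecast from this?

A: The forecaster saw the structures, the bonds that change, the method and the questions, and no number. The forecaster reasoned that the oxyl radical would act as an electrophilic oxygen-centred attacker.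

B: What did the forecaster make of C1?

A: It reasoned that the adjacent nitrogen would activate C1-H1 only modestly, because its lone pair should be delocalised into the two flanking carbonyl groups.

B: And the polarity?

A: The forecaster argued that the transition state would want positive charge on the attacked carbon, and that an imide-type nitrogen would offer little support. The amino-substituted fused pyridine ring was thought to donate slightly. It concluded that the barrier would exceed that of a benzylic or simple amine position. It judged that lost soft motions and lost zero-point energy would roughly offset each other, with a small net penalty in free energy.

B: What shape was foreseen at the transition state?

A: The forecaster reasoned that an uphill step should have a somewhat product-like transition state. C1-H1 should be stretched beyond its normal length, and H1-O8 should be fairly short. The hydrogen should lie slightly closer to oxygen than to carbon.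

B: Now the calculation.

A: The measure is gas-phase free energy (298 K, 1 atm, low modes after Grimme), from the complex of both partners. Both geometries and energies come from a neural network potential named OrbMol v2. The potential imitates ωB97M-V with def2-TZVPD. A small network taught on like steps at the potential's target DFT level adjusted the electronic energies and left the geometries unchanged.

B: How high is it?

A: The calculation gives a barrier of 25.1 kcal/mol. The blind guess of 17.0 kcal/mol for the barrier turned out 8.1 kcal/mol too low. The start is one located arrangement of the partners, in one conformer, which need not be the lowest.

B: And the two sides of the step?

A: They stand apart by a reaction energy of 9.9 kcal/mol from one end of the path to the other, with the products together as one complex.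

B: Take the oxygen side of the hydrogen.

A: The computed structure has H1-O8 at 1.23 Å in the transition state. The guess of 1.21 Å for H1-O8 lay 0.02 Å too short. For comparison, the same pair of atoms shows an H1-O8 distance of 0.98 Å at the end of the path.

B: What of N2-O8?

A: The computed values are N2-O8 at 1.25 Å at the start of the path, N2-O8 at 1.33 Å at the saddle and N2-O8 at 1.36 Å at the end of the path.

B: That leaves the carbon side.

A: Here the computed geometries give C1-H1 at 1.09 Å at the path's start and C1-H1 at 1.32 Å at the saddle. The forecast of 1.31 Å for C1-H1 proved 0.01 Å too short. A hydrogen bond that is not drawn joins the former H1 to a carbonyl oxygen (three bonds from C1) at the end. A hydrogen bond that is not drawn joins a hydrogen on nitrogen that stays on its atom to a carbonyl oxygen (two bonds from N2) at the end. The correction enters the electronic energy only, and the thermal terms are the potential's own.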